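`O=[C:3]1[C@@H:10]2[CH:8]=[CH:9][C@H:2]([O:6]1)[CH:5]=[C:1]2c1ncco1`

What does an oxazol-2-yl group on C1 change in this reaction?

Start with the drawing, before any energy. The substituted case runs `O=[C:3]1[C@@H:10]2[CH:8]=[CH:9][C@H:2]([O:6]1)[CH:5]=[C:1]2c1ncco1>>O=[C:3]=[O:6].c1coc(-[c:1]2[cH:10][cH:8][cH:9][cH:2][cH:5]2)n1`, and the hydrogen member starts from `O=[C:3]1[C@H:10]2[CH:8]=[CH:9][C@@H:2]([O:6]1)[CH:5]=[CH:1]2`, with a hydrogen where the oxazol-2-yl ring stood. Both cages carry the same lactone bridge: C3 is the carbonyl carbon, bonded to C10 on one side and to O6 on the other. Two bonds break, C10-C3 and C2-O6, and the bridge leaves as carbon dioxide. C10 and C2 are the two bridgeheads, and two carbon links run between them, C8 and C9 on one side, C1 and C5 on the other. What stays behind is a six-membered carbon ring, benzene in the hydrogen member.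

The group that varies sits on C1. C1 is no bridgehead, and neither breaking bond ends there. It is bonded to C10, an atom that loses a bond, and it is one end of the C5-C1 double bond as drawn.

From these structures the forecaster reasoned that the oxazol-2-yl ring would conjugate with the C5-C1 double bond alone in the reactant. At the transition state the six ring carbons should be part way to a delocalized ring, and that ring should offer the heteroaryl group extra conjugation. The forecaster concluded that this would favour the substituted case, so the oxazol-2-yl member would have the lower barrier; it also guessed at the size of the gap between the two.

What follows is electronic energy at ωB97M-V/def2-TZVP on geometries from B3LYP-D3(BJ)/def2-SVP in the gas phase wherever nothing else is named, with each barrier counted from the reactant at its lowest located minimum. The blind forecast that the oxazol-2-yl member would have the lower barrier does not hold: the barrier in electronic energy above the reactant at its lowest located minimum at ωB97M-V/def2-TZVP//B3LYP-D3(BJ)/def2-SVP in the gas phase for the hydrogen member, 18.7 kcal/mol, is lower than that for the oxazol-2-yl member, 19.9 kcal/mol. On the size of the gap, the blind forecast of 1.2 kcal/mol for the gap by which the oxazol-2-yl member would lie below the other, both barriers taken in electronic energy above the reactant at its lowest located minimum at ωB97M-V/def2-TZVP//B3LYP-D3(BJ)/def2-SVP in the gas phase, came out 2.4 kcal/mol too large. Read from one member to the other, the barrier in electronic energy above the reactant at its lowest located minimum at ωB97M-V/def2-TZVP//B3LYP-D3(BJ)/def2-SVP in the gas phase of the oxazol-2-yl member lies 1.2 kcal/mol above that of the hydrogen member.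

Now the transition states themselves, one bond at a time. For these, charges are IAO charges and bond orders are Wiberg bond orders in the IAO basis, at B3LYP-D3(BJ)/def2-SVP. The transition state is early in both members. The atom beside the change is C10, and the bond to ask about there is C10-C3; C2-O6 sits at the other bridgehead. In the hydrogen member, at the transition state of the hydrogen member, C10-C3 is less advanced than C2-O6. Turning to the oxazol-2-yl member, C2-O6 is further along than C10-C3 at the transition state of the oxazol-2-yl member. Bond by bond and atom by atom, the two members are about the same in the share of its change in bond order that C10-C3 has made, the share of its change in bond order that C2-O6 has made, the charge on C10, the charge on C2, the charge on O6 and the charge on C3, all at the transition state.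

Carbon dioxide leaves in both members, and the remaining question is where the step ends. For the separated products, the reaction energy in electronic energy between the separate, relaxed molecules of the two sides at ωB97M-V/def2-TZVP//B3LYP-D3(BJ)/def2-SVP in the gas phase for the hydrogen member, -45.4 kcal/mol, and that for the oxazol-2-yl member, -44.6 kcal/mol, are about the same.

One further pair of barriers comes from the method that supplied the geometries. The barrier in electronic energy above the reactant at its lowest located minimum at B3LYP-D3(BJ)/def2-SVP in the gas phase for the hydrogen member, 13.9 kcal/mol, and that for the oxazol-2-yl member, 14.8 kcal/mol, are about the same.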